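Which bonds have to be made and broken to turn the left side of `C[N:3]1[C:7](=O)[CH2:4][C@H:6]1c1c(F)c(F)c(F)c(F)c1F>>C[N:3]=[C:7]=O.Fc1c(F)c(F)c([CH:6]=[CH2:4])c(F)c1F` into its right side?

As drawn, from left to right, this step is a [2+2] cycloreversion of a beta-lactam to an alkene and an isocyanate.

Two bonds have to break, C4-C7 and C6-N3, and two others have to change, C4-C6 and N3-C7. No pair of atoms that stands apart on the left is joined on the right, so nothing is made between new partners.

Let us take the left side slowly. The reactant holds a four-membered ring of N3, C7, C4 and C6. N3 is the ring nitrogen: it bears a methyl group and is bonded to C7 and C6. C7 is the carbonyl carbon of the lactam, with its double bond to oxygen and its two remaining bonds to N3 and C4. C4 is a methylene carbon with two hydrogens, set between C7 and C6. C6 carries one hydrogen and a benzene ring with five fluorine atoms, and it is the one stereocentre of the molecule as drawn.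

Now look at how the four ring bonds pair up. C4-C7 and C6-N3 lie on opposite sides of the ring and share no atom, and the same is true of C4-C6 and N3-C7.

C4-C7 breaks, and C6-N3 breaks. C4-C6 rises to a double bond, and N3-C7 rises to a double bond. The ring is gone and there are two molecules. In the alkene, C4 bears two hydrogens, while C6 bears one hydrogen and the fluorinated benzene ring and is a stereocentre no longer. In the isocyanate, N3 bears the methyl group, and C7 has two double bonds, one to N3 and one to oxygen.

In this class one molecule passes through the saddle point; level, geometries and harmonic frequencies: B3LYP-D3(BJ)/def2-SVP, gas phase; both barriers count from the reactant at its lowest located minimum.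

Zero-point energy is what a molecule's vibrations keep at absolute zero; a barrier takes in its change from starting point to saddle point.

In electronic energy 52.1 kcal/mol, with zero-point energy 49.5 kcal/mol: this reaction's correction comes to -2.6 kcal/mol.

In the 43 reactions counted for this class the median correction is -3.3 kcal/mol, four in five from -3.5 kcal/mol to -2.5 kcal/mol.

A margin of 0.8 kcal/mol around the electronic barrier less 3.3 kcal/mol took in at least four in five of these reactions: keep it for a further reaction.

For this reaction the median correction gives 48.8 kcal/mol, the computed barrier 49.5 kcal/mol: a gap of 0.7 kcal/mol, inside the margin.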